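Which bonds have to be made and broken in `F[C:1]F.FC(F)(F)[C:5]1=[CH:3]CCCC1>>FC(F)(F)[C@:5]12CCCC[C@H:3]1[C:1]2(F)F`, and what becomes of the link between C5 and C3? The step drawn here, read from left to right, is an addition of a singlet carbene to an alkene (cyclopropanation).

Two bonds form, C1-C5 and C1-C3, and both start at the same carbon, C1. None breaks. C5-C3 drops to a single bond.

What are the two molecules on the left? One is difluorocarbene, in which C1 has two fluorine atoms as its sole neighbours and carries no formal charge. The other is a cyclohexene: a six-membered carbon ring whose double bond lies between C5 and C3, with four methylene groups closing the ring. C5 bears a trifluoromethyl group, and C3 bears one hydrogen.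

What stands on the right? A single bicyclic molecule. C1, C3 and C5 form a three-membered ring, which shares the C5-C3 edge with the six-membered ring.

What sits at the reacting atoms there? C5 has four carbon neighbours: C1, C3, the carbon of the trifluoromethyl group and a ring methylene. C3 has C1, C5, a ring methylene and its hydrogen. C1 has C3, C5 and its two fluorine atoms. C5 and C3 are drawn as stereocentres, each with its configuration given.

The geometries come from B3LYP-D3(BJ)/def2-SVP and stay the same at both levels; a reaction energy is the difference between the separate, relaxed molecules of the two sides; all energies are electronic energies in the gas phase. The reaction energy of this step is -52.6 kcal/mol at B3LYP-D3(BJ)/def2-SVP, -46.2 kcal/mol at ωB97M-V/def2-TZVP: the reaction energy shifts by +6.4 kcal/mol. In this class, with 134 steps counted, shifts run from +3.1 kcal/mol to +5.7 kcal/mol in eight cases of ten, with a median of +5.1 kcal/mol; this step is among those counted and lies over that span. As to a further step of the class, the class's rule gives its reaction energy at ωB97M-V/def2-TZVP as the one at B3LYP-D3(BJ)/def2-SVP plus 5.1 kcal/mol; the margin is 2.0 kcal/mol (how far the span above reaches from its median); the margin is on the shift between the two levels alone, not on how accurate either level is. This step by the rule: -52.6 kcal/mol plus 5.1 kcal/mol comes to -47.5 kcal/mol, where ωB97M-V/def2-TZVP gives -46.2 kcal/mol, a gap of 1.3 kcal/mol, inside the margin; a step beyond the span's end nearer the median can still lie inside the margin, which is the span's longer side.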